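Which bonds change in the step `O=[S@@:8](c1ccncc1)[O:1][CH2:5][CH:6]=[CH2:3]>>O=[S@:8](c1ccncc1)([CH2:3][CH:6]=[CH2:5])=[O:1]`, and what is attached to the atoms that react? As drawn, from left to right, this step is a [2,3] rearrangement of an allyl sulfinate to an allyl sulfone. In the reactant `[CH2:3]=[CH:6][CH2:5][O:1][S@@:8](=O)c1ccncc1`, the sulfur atom S8 carries three groups: a pyridine ring, bound through the ring carbon opposite the nitrogen; an unlabelled oxo oxygen, double-bonded to S8; and the single-bonded O1. O1 is bound to the methylene carbon C5. C5 is bound to the methine carbon C6, and C6 is double-bonded to C3, a methylene end with only hydrogens beside that double bond. The product `[CH2:5]=[CH:6][CH2:3][S:8](=O)(=[O:1])c1ccncc1` is a sulfone: S8 carries the pyridine ring, two oxo oxygens, one of them O1, and the allyl group. The new bond is C3-S8, which ties the allyl group to sulfur through the carbon at the opposite end from the one that held oxygen. The bond that is gone is C5-O1. O1-S8 rises to a double bond. C3-C6 drops to a single bond, and C6-C5 rises to a double bond. In the product, C5 is the methylene end of the alkene, with hydrogens and C6 as its only partners. Each reaction energy is taken between the reactant and the product, each at its lowest located minimum; both levels are run on one set of geometries, from B3LYP-D3(BJ)/def2-SVP; the energies are electronic, in the gas phase. For this step the calculation gives a reaction energy of 3.7 kcal/mol at B3LYP-D3(BJ)/def2-SVP and of -10.7 kcal/mol at ωB97M-V/def2-TZVP; the shift is -14.4 kcal/mol; the reaction energy's sign turns between the two levels. Within the class, over 97 counted steps, the shift has its median at -14.6 kcal/mol; -15.5 kcal/mol to -13.5 kcal/mol holds eight of ten; this step, one of those counted, lies inside that span. Given a further step of the class, the class's rule gives that step's reaction energy at ωB97M-V/def2-TZVP as the one at B3LYP-D3(BJ)/def2-SVP less 14.6 kcal/mol, give or take 1.1 kcal/mol (how far that span reaches from its median); such a margin covers the move from one level to the other and says nothing of the error left at the second. Applied to this step, the rule turns 3.7 kcal/mol into -10.9 kcal/mol (less 14.6 kcal/mol), where ωB97M-V/def2-TZVP gives -10.7 kcal/mol, 0.2 kcal/mol away, inside the margin.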